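`c1c[c:9]([S@@+:7]([CH2-:8])[CH2:6][CH3:3])ccn1>>c1c[c:9]([S:7][CH3:8])ccn1.[CH2:6]=[CH2:3]`

`F[C:9](F)(F)[S@+:7]([CH2-:8])[CH2:6][CH3:3]>>F[C:9](F)(F)[S:7][CH3:8].[CH2:6]=[CH2:3]`

The two reactions shown share their class: either one, taken from left to right as drawn, is an alpha',beta elimination of a free sulfonium ylide over five centres, the ylide carbon taking the beta hydrogen, giving an alkene and a sulfide.

Both the 4-pyridyl member and the trifluoromethyl member start from a single molecule built around S7. This sulfur atom carries a positive formal charge and is bonded to three carbons: the methylene carbon C8, which carries a negative formal charge; C6 of an ethyl group, whose terminal carbon C3 bears H3; and C9 of the varied group. The right-hand side of each reaction holds two neutral molecules: ethene, made of C3 and C6, and a sulfide in which C8 is now a methyl group on S7. The new bond is H3-C8, and C3-C6 rises to a double bond. H3-C3 and C6-S7 are gone, as are the formal charges on S7 and C8. The one group that is changed is the group on S7. In the 4-pyridyl member, C9 is the ring carbon opposite the ring nitrogen; in the trifluoromethyl member, C9 carries three fluorine atoms. On both sides of each reaction the group therefore sits directly on S7, an atom whose bonds change. On the left-hand side, S7 lies between C9 and both C6 and C8. On the right-hand side, the group stands in the sulfide, with S7 between C9 and C8, and the ethene holds no part of it.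

The four reaction energies are electronic energies, computed for the gas phase; the structures of reactants and products were optimised once, at B3LYP-D3(BJ)/def2-SVP, and both levels use them; lower means more negative or less positive, and a lower member is named only where the two differ by more than 1.0 kcal/mol; for both members the reaction energy is taken between the separate, relaxed molecules of the two sides, right-hand side less left-hand side.

For the reaction energy at M06-2X/def2-TZVP the calculation returns -28.9 kcal/mol for the 4-pyridyl member and -27.6 kcal/mol for the trifluoromethyl member: a difference of 1.3 kcal/mol, and the 4-pyridyl member lies lower.

The reaction energies at ωB97M-V/def2-TZVP are -28.1 kcal/mol (the 4-pyridyl member) and -27.7 kcal/mol (the trifluoromethyl member); the two differ by 0.4 kcal/mol: too close to call.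

The difference, the trifluoromethyl member's reaction energy less the 4-pyridyl member's, is itself a reaction energy: that of a formal exchange, the trifluoromethyl member's reaction run forwards and the 4-pyridyl member's run backwards.

Between M06-2X/def2-TZVP and ωB97M-V/def2-TZVP the shifts in reaction energy are +0.8 kcal/mol for the 4-pyridyl member, -0.1 kcal/mol for the trifluoromethyl member; with its sign, the difference is +1.3 kcal/mol before and +0.4 kcal/mol after the change, 0.9 kcal/mol apart.

In this class, where 45 pairs of 38 reactions are counted, the median sizes are 0.9 kcal/mol for the shift of a reaction energy and 0.4 kcal/mol for the change of a difference; in eight pairs out of ten the change stays at 0.9 kcal/mol or less; of 30 pairs with a lower member at M06-2X/def2-TZVP, that member is still the lower at ωB97M-V/def2-TZVP in 27, the other one in none, and the call is too close in 3; this pair is one of the pairs counted for the class.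

For one more pair from the class, the difference at M06-2X/def2-TZVP serves as the estimate at ωB97M-V/def2-TZVP, to within 0.9 kcal/mol eight times out of ten; in 27 of the 30 ranked pairs the lower member stays the same; single reaction energies are shifted at least twice as much, 0.9 kcal/mol against 0.4 kcal/mol in the median; agreement between the two settings is counted; the accuracy of either level is a separate matter.

Held against that rule, this pair's difference changes by 0.9 kcal/mol, within the rule's 0.9 kcal/mol; the ranking that can be given at M06-2X/def2-TZVP, with the 4-pyridyl member lower, is too close to call at ωB97M-V/def2-TZVP.

How often such an estimate holds was counted on some computed cases of the class; for further cases it may hold less often.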